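What actually sits on the reacting atoms? Begin with the drawing: `C=C/[C:4](OC(C)=O)=[CH:6]\[CH:2]=[CH:9]/[CH3:8]>>C=C[C@@H:4](OC(C)=O)/[CH:6]=[CH:2]\[CH:9]=[CH2:8]`. C8 is a methyl carbon at the end of the chain, and it holds H8. C4 holds no hydrogen on the left side; it carries an acetoxy group, bound through oxygen, and a vinyl group. Between these two carbons stand C9, C2 and C6, each with one hydrogen and no other substituent. On the right side, C4 bears the former H8 next to the acetoxy and vinyl groups, and C8 has become a methylene end.

What must change to get there? H8-C8 breaks and H8-C4 forms. C8-C9 rises to a double bond and C2-C6 rises to a double bond, while C9-C2 drops to a single bond and C6-C4 drops to a single bond.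

As drawn, from left to right, this step is a [1,5]-sigmatropic hydrogen shift.

What has to be known before any barrier means anything? Which structures it belongs to, and which level it comes from. The saddle point and the minima on both sides were optimised at B3LYP-D3(BJ)/def2-SVP, the geometry's own level, and every other level here is a single point on those geometries. Two questions stay open. How high is the barrier at each level? How far does each value stand from the value at the geometry's own level?

A convention is needed at this point: unless something else is named, barriers are counted from the reactant at its lowest located minimum and given in electronic energy, in the gas phase, at B3LYP-D3(BJ)/def2-SVP. What does moving H8 from C8 to C4 demand? The calculation gives a barrier that comes to 39.6 kcal/mol in electronic energy above the reactant at its lowest located minimum at B3LYP-D3(BJ)/def2-SVP in the gas phase. And with the basis set changed alone? On the same structures the step shows a barrier that comes to 40.5 kcal/mol in electronic energy above the reactant at its lowest located minimum at B3LYP-D3(BJ)/def2-TZVP//B3LYP-D3(BJ)/def2-SVP in the gas phase. What about the other functional, starting from the basis set of the optimisation? On those geometries the step comes with a barrier that comes to 38.0 kcal/mol in electronic energy above the reactant at its lowest located minimum at PBE0-D3(BJ)/def2-SVP//B3LYP-D3(BJ)/def2-SVP in the gas phase. One combination remains, and for it the step has a barrier that comes to 38.4 kcal/mol in electronic energy above the reactant at its lowest located minimum at PBE0-D3(BJ)/def2-TZVP//B3LYP-D3(BJ)/def2-SVP in the gas phase.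

What separates the two ends of the step? Four values are needed here too, in the same order of levels. The step carries a reaction energy of 7.7 kcal/mol in electronic energy between the reactant and the product, each at its lowest located minimum at B3LYP-D3(BJ)/def2-SVP in the gas phase. Next comes a reaction energy of 6.4 kcal/mol in electronic energy between the reactant and the product, each at its lowest located minimum at B3LYP-D3(BJ)/def2-TZVP//B3LYP-D3(BJ)/def2-SVP in the gas phase. The third entry is a reaction energy of 8.3 kcal/mol in electronic energy between the reactant and the product, each at its lowest located minimum at PBE0-D3(BJ)/def2-SVP//B3LYP-D3(BJ)/def2-SVP in the gas phase. The series closes with a reaction energy of 7.2 kcal/mol in electronic energy between the reactant and the product, each at its lowest located minimum at PBE0-D3(BJ)/def2-TZVP//B3LYP-D3(BJ)/def2-SVP in the gas phase.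

That leaves the second question, taken level by level against the geometry's own level. From B3LYP-D3(BJ)/def2-SVP to B3LYP-D3(BJ)/def2-TZVP//B3LYP-D3(BJ)/def2-SVP the barrier, counted from the reactant at its lowest located minimum, moves by 0.9 kcal/mol: the two values count as about the same; both barriers are in electronic energy in the gas phase. With the next level, from B3LYP-D3(BJ)/def2-SVP to PBE0-D3(BJ)/def2-SVP//B3LYP-D3(BJ)/def2-SVP the barrier, counted from the reactant at its lowest located minimum, falls by 1.6 kcal/mol; both barriers are in electronic energy in the gas phase. For the remaining level, from B3LYP-D3(BJ)/def2-SVP to PBE0-D3(BJ)/def2-TZVP//B3LYP-D3(BJ)/def2-SVP the barrier, counted from the reactant at its lowest located minimum, falls by 1.2 kcal/mol; both barriers are in electronic energy in the gas phase.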